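The path starts from two partners, each with its bonds as drawn on the left of this reaction: `CC[C:8]#[N+:4][CH2-:6].C[C:1]#[C:3]C(F)(F)F>>CC[C:8]1=[N:4][CH2:6][C:3](C(F)(F)F)=[C:1]1C`. As drawn, from left to right, this step is a 1,3-dipolar cycloaddition of a nitrile ylide to an alkyne.

In the nitrile ylide, a methylene carbon, C6, bears the formal negative charge and is bonded to N4, which bears the formal positive charge. N4 is triply bonded to C8, and C8 carries an ethyl group. In the alkyne, C1 carries a methyl group, C3 carries a trifluoromethyl group, and C1 and C3 share the triple bond.

The right-hand side of the drawing shows a ring of five atoms, running C8, N4, C6, C3, C1 and back to C8. Two bonds form to close it, C8-C1 and C6-C3, and each joins a carbon of the nitrile ylide to a carbon of the alkyne. The drawing thus pairs the ethyl-bearing C8 with the methyl-bearing C1, and the methylene carbon C6 with C3, the carbon that bears the trifluoromethyl group. C1-C3 is triple on the left and double on the right. In the drawn ring, N4 has a double bond to the ethyl-bearing carbon, and both formal charges are gone. The ethyl, methyl and trifluoromethyl groups remain on the same carbons on both sides of the drawing.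

The bond orders are of Wiberg's kind, in the IAO basis. Three questions are open: where on the path the transition state lies, how far the two forming bonds have changed at that point, and how high the barrier stands. Unless something else is named, an energy here is an electronic energy at B3LYP-D3(BJ)/def2-SVP in the gas phase and a barrier is counted from the complex of the two partners.

Take the atoms C8, C1, C6 and C3 on the climb: once 26% of the stretch of the path in which the bonds change lies behind, the electronic energy at B3LYP-D3(BJ)/def2-SVP in the gas phase has come to 6.4 kcal/mol above the complex of the two partners; C8-C1 measures 2.51 Å (bond order 0.17), C6-C3 measures 2.57 Å (0.15).

Where does the transition state lie? The transition state lies at 28% of the stretch of the path in which the bonds change.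

How far have the two forming bonds changed at that point? At the transition state the two forming bonds stand, on average, at 16% of their change in bond order; under 40% counts as early and over 60% as late, so it is early; the per cent of the stretch measures something else, the place on the way.

How high does the barrier stand? The calculation returns a barrier that comes to 6.5 kcal/mol above the complex of the two partners, in electronic energy at B3LYP-D3(BJ)/def2-SVP in the gas phase. Beside it stands a barrier that comes to 7.7 kcal/mol above the complex of the two partners, in electronic energy at ωB97M-V/def2-TZVP//B3LYP-D3(BJ)/def2-SVP in the gas phase. The path runs in one stage.

Then C8, C1, C6 and C3 once again: once 100% of the stretch of the path in which the bonds change lies behind, the electronic energy at B3LYP-D3(BJ)/def2-SVP in the gas phase has come to 64.2 kcal/mol below the complex of the two partners; C8-C1 measures 1.66 Å (bond order 0.98), C6-C3 measures 1.54 Å (0.98).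

At 100% of that stretch the path is not yet at its end: the energy there lies 26.9 kcal/mol above the minimum at the product end of the path. For the whole step the calculation gives a reaction energy of -91.1 kcal/mol between the minima at the two ends of the path, in electronic energy at B3LYP-D3(BJ)/def2-SVP in the gas phase.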